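In `FC(F)(F)[S@:2]([CH2:9][CH:1]=[CH2:7])=[O:8]` the sulfur atom S2 carries three groups: the trifluoromethyl group, the oxygen O8 and an allyl chain attached through its methylene carbon C9. Next to C9 stands the carbon C1, which bears one hydrogen and is double-bonded to the terminal methylene carbon C7. The product is `FC(F)(F)[S:2][O:8][CH2:7][CH:1]=[CH2:9]`. As drawn, from left to right, this step is a [2,3]-sigmatropic rearrangement of an allylic sulfoxide or selenoxide (the Mislow-Evans type). The reactant is an allyl sulfoxide with a defined configuration drawn at S2. The product is an allyl sulfenate ester, in which S2 has two neighbours, the trifluoromethyl group and O8, with no configuration drawn. New on the product side is the carbon-oxygen bond C7-O8; gone is the carbon-sulfur bond C9-S2. S2-O8, drawn double in the reactant, drops to a single bond. C7-C1 also drops to a single bond, and C1-C9 rises to a double bond. The comparison is of electronic energies in the gas phase; reaction energies are differences between the reactant and the product, each at its lowest located minimum; both levels are run on one set of geometries, from B3LYP-D3(BJ)/def2-SVP. This step's reaction energy reads -13.7 kcal/mol at B3LYP-D3(BJ)/def2-SVP and -4.5 kcal/mol at ωB97M-V/def2-TZVP: the reaction energy shifts by +9.2 kcal/mol. Over 139 counted steps of this class, shifts run from +2.1 kcal/mol to +10.7 kcal/mol in eight cases of ten, with a median of +8.8 kcal/mol; among those counted, this step lies inside that span. On a further step of the class, the reaction energy at ωB97M-V/def2-TZVP is estimated as the one at B3LYP-D3(BJ)/def2-SVP plus 8.8 kcal/mol, allowing 6.7 kcal/mol, as far as that span reaches from the median; the margin tells how well the one level can stand in for the other in this class, not how accurate either is. For this step the rule yields -13.7 kcal/mol plus 8.8 kcal/mol, that is -4.9 kcal/mol; the calculation at ωB97M-V/def2-TZVP has -4.5 kcal/mol, 0.4 kcal/mol away, inside the margin.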